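`CC(C)O/C=[C:1]1\[CH2:6][C:9](=O)[O:3]1`

Notes to self, this lactone step. Start with the ring: C1, C6, C9 and O3 make a four-membered ring. C1 carries an exocyclic double bond to a carbon outside the ring, and that carbon bears the isopropoxy group. C6 is a plain methylene between C1 and C9. C9 is the carbonyl carbon, with its carbonyl oxygen, and O3 links it back to C1.

The step as drawn: `CC(C)O/C=[C:1]1\[CH2:6][C:9](=O)[O:3]1>>CC(C)OC=[C:1]=[CH2:6].O=[C:9]=[O:3]`

The step drawn here, read from left to right, is a loss of carbon dioxide from a 4-alkylidene beta-lactone to an allene.

Reading the two sides: C6-C9 breaks and O3-C1 breaks, so the ring comes apart. C6-C1 rises to a double bond, and C9-O3 rises to a double bond. C9 leaves with both of its oxygens as carbon dioxide. C1 ends up as the middle carbon of the allene, with C6 on one side and the isopropoxy-bearing carbon on the other.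

Questions for this one saddle point: how high is the barrier at each level, what is the reaction energy, and what shift does each level bring against the level of the geometry?

The saddle point and the minima on both sides were optimised at B3LYP-D3(BJ)/def2-SVP, and every other level here is a single point on those structures. The level is B3LYP-D3(BJ)/def2-SVP in the gas phase, the energies are given in electronic energy and a barrier is counted from the reactant at its lowest located minimum, unless something else is named.

The calculation gives a 47.4 kcal/mol barrier above the reactant at its lowest located minimum, in electronic energy at B3LYP-D3(BJ)/def2-SVP in the gas phase. For the two sides of the step there is a -0.8 kcal/mol reaction energy between the separate, relaxed molecules of the two sides, in electronic energy at B3LYP-D3(BJ)/def2-SVP in the gas phase.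

Next come the two levels that share a functional and differ in basis set. Taking M06-2X/6-31G(d) to begin with, the step has a 54.3 kcal/mol barrier above the reactant at its lowest located minimum, in electronic energy at M06-2X/6-31G(d)//B3LYP-D3(BJ)/def2-SVP in the gas phase. Its two sides are separated by a 3.7 kcal/mol reaction energy between the separate, relaxed molecules of the two sides, in electronic energy at M06-2X/6-31G(d)//B3LYP-D3(BJ)/def2-SVP in the gas phase. Going from B3LYP-D3(BJ)/def2-SVP to M06-2X/6-31G(d)//B3LYP-D3(BJ)/def2-SVP, in electronic energy in the gas phase, raises the barrier, counted from the reactant at its lowest located minimum, by 6.9 kcal/mol.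

And the other basis set of the pair? Here the step has a 51.7 kcal/mol barrier above the reactant at its lowest located minimum, in electronic energy at M06-2X/6-311+G(d,p)//B3LYP-D3(BJ)/def2-SVP in the gas phase. Its two sides are separated by a -2.2 kcal/mol reaction energy between the separate, relaxed molecules of the two sides, in electronic energy at M06-2X/6-311+G(d,p)//B3LYP-D3(BJ)/def2-SVP in the gas phase. Going from B3LYP-D3(BJ)/def2-SVP to M06-2X/6-311+G(d,p)//B3LYP-D3(BJ)/def2-SVP, in electronic energy in the gas phase, raises the barrier, counted from the reactant at its lowest located minimum, by 4.3 kcal/mol.

That leaves the two levels that share a basis set and differ in functional. With ωB97X-D/def2-TZVP, the same saddle point comes out with a 51.5 kcal/mol barrier above the reactant at its lowest located minimum, in electronic energy at ωB97X-D/def2-TZVP//B3LYP-D3(BJ)/def2-SVP in the gas phase. Between the two sides stands a -1.5 kcal/mol reaction energy between the separate, relaxed molecules of the two sides, in electronic energy at ωB97X-D/def2-TZVP//B3LYP-D3(BJ)/def2-SVP in the gas phase. Going from B3LYP-D3(BJ)/def2-SVP to ωB97X-D/def2-TZVP//B3LYP-D3(BJ)/def2-SVP, in electronic energy in the gas phase, raises the barrier, counted from the reactant at its lowest located minimum, by 4.1 kcal/mol.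

Last on the list is ωB97M-V/def2-TZVP, where the saddle point has a 51.3 kcal/mol barrier above the reactant at its lowest located minimum, in electronic energy at ωB97M-V/def2-TZVP//B3LYP-D3(BJ)/def2-SVP in the gas phase. Between the two sides stands a -0.2 kcal/mol reaction energy between the separate, relaxed molecules of the two sides, in electronic energy at ωB97M-V/def2-TZVP//B3LYP-D3(BJ)/def2-SVP in the gas phase. Going from B3LYP-D3(BJ)/def2-SVP to ωB97M-V/def2-TZVP//B3LYP-D3(BJ)/def2-SVP, in electronic energy in the gas phase, raises the barrier, counted from the reactant at its lowest located minimum, by 3.9 kcal/mol.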